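The question is which bonds change in `CC(=O)[N-:6]/[N+:4](C)=[N:7]/C.C/[CH:2]=[CH:1]/OC(F)(F)F>>CC(=O)[N:6]1[N:4](C)[N:7](C)[C@@H:1](OC(F)(F)F)[C@@H:2]1C`, and how high the barrier of this step is.

The first reactant, `C/[N:7]=[N+:4](\C)[N-:6]C(C)=O`, is a chain of three nitrogen atoms. Its end atom N6 carries an acetyl group and the formal negative charge. The middle atom N4 carries a methyl group and the formal positive charge. The other end atom N7 carries a methyl group and is joined to N4 by a double bond. The second reactant, `C/[CH:2]=[CH:1]/OC(F)(F)F`, is an alkene with one hydrogen on each of its two carbon atoms. Its C1 carries a trifluoromethoxy group, bound through oxygen, and its C2 carries a methyl group. The step drawn here, read from left to right, is a 1,3-dipolar cycloaddition of an azimine to an alkene.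

The pairing as drawn joins each end of the nitrogen chain to one alkene carbon. N7-C1 forms at the carbon with the trifluoromethoxy group, and N6-C2 forms at the carbon with the methyl group. N7-N4 drops to a single bond, and C1-C2 drops to a single bond. The new bonds close a five-membered ring of three nitrogen atoms and two carbon atoms. In that ring C1 now bears a hydrogen, the trifluoromethoxy group and N7, and C2 bears a hydrogen, the methyl group and N6. All three ring nitrogens are neutral as drawn, and C1 and C2 are stereocentres.

In this class two molecules meet at the saddle point; level, geometries and harmonic frequencies: B3LYP-D3(BJ)/def2-SVP; ideal gases, 298.15 K, 1 atm each; barriers count from the separated molecules. Three terms lead from the electronic barrier to the free energy of activation: zero-point energy, thermal enthalpy, and minus the temperature times the entropy, each as a change. This step's barrier is 4.7 kcal/mol in electronic energy and 20.8 kcal/mol in free energy: a correction of +16.1 kcal/mol. Two molecules become one unit at the saddle point, so free motion turns into vibration: the entropy term alone comes to +15.3 kcal/mol. Four in five of 198 counted steps of the class show a correction from +14.1 kcal/mol to +16.4 kcal/mol, median +15.4 kcal/mol; this step's correction lies inside that range. A margin of 1.3 kcal/mol around the electronic barrier plus 15.4 kcal/mol took in at least four in five of these steps: keep it for a further step. Tried on this step: 4.7 kcal/mol and 15.4 kcal/mol add up to 20.1 kcal/mol; the calculation gives 20.8 kcal/mol: 0.7 kcal/mol off, inside the margin. With the geometries unchanged, a better level, ωB97M-V/def2-TZVP, gives this step an electronic barrier of 12.1 kcal/mol.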